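Nothing is made or broken in this step: every bond stays, every ring stays, and the drawing at the end is the drawing at the start. All that changes is the way one ring faces the other across a single bond. Here are the two compounds on my desk. The first is `c1ccc(c(c1)O)-c1[cH:1][c:2](-[c:6]2[cH:3]cc(OC)c[c:4]2OC)[c:7]([C:5]#N)c(n1)O`, case A, a pyridine ring bonded through C2 to a benzene ring at C6. The second is `Clc1c[cH:16][c:14]([c:13](c1)Cl)-[c:11]1[cH:15]c(-c2ccc(Cl)cc2)nc([c:12]1[C:9]#N)N1CCCCC1`, case B, a pyridine ring bonded through C11 to a benzene ring at C14. Each shows a biaryl-type turn through the plane. In both compounds the turning bond runs from a pyridine carbon to a benzene carbon, with a whole ring on each end. The energies and geometries were computed with a neural network potential named OrbMol v2. Before any energy, look at what sits beside each axis. Next to the axis of case A, C7 bears a cyano group, C1 bears a hydrogen, C4 bears a methoxy group and C3 bears a hydrogen. Of the four atoms beside the axis of case B, C13 bears a chlorine, C16 bears a hydrogen, C12 bears a cyano group and C15 bears a hydrogen. The pyridine halves present the same pair of neighbours, and the benzene halves each present a hydrogen on one side, which leaves one difference at the axis: an oxygen on C4 against a chlorine on C13.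

Take case A now, where C5 is the cyano carbon on C7 and H3 is the hydrogen on C3. Going through the plane brings C7 of case A past C3 and C1 past C4. The twist of one ring against the other of case A goes from about 50° in the starting form to 0° at the top of the barrier and to about 50° in the final form. At the top of the barrier, where C7 of case A meets C3, C5···H3 is down to 2.08 Å. Gas-phase electronic energy is meant, counted from the first minimum. The turn passes over a saddle point 8.1 kcal/mol above the start for case A. End minus start of case A comes to 0.2 kcal/mol, and the two count as level.

Case B goes through the same motion, with C9 as the cyano carbon on C12 and H16 as the hydrogen on C16. At the top of the barrier C12 of case B faces C16 and C15 faces C13. In the starting form the twist about C11-C14 of case B is about 60°, at the top of the barrier 4°, in the final form about 70°. Where C12 of case B passes C16, C9···H16 closes to 2.05 Å at the top of the barrier. The passage demands a climb of 14.0 kcal/mol to the saddle point for case B. Each barrier comes from one starting conformer only. The end minus the start of case B comes to 0.3 kcal/mol, and the two count as level.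

Which of the two costs more to cross? Case B has the higher barrier, 5.9 kcal/mol above that of case A. Away from the axis, case A has a hydroxy group on the pyridine carbon beside C7, a second methoxy group on its benzene ring and a phenol ring on the pyridine, while case B has a piperidine ring bonded through its nitrogen beside C12, a second chlorine on its benzene ring and a chlorophenyl ring on the pyridine. The molecules differ in more than the groups next to the axis. I keep these figures as computed values for these two compounds as drawn. The potential was built to copy ωB97M-V in def2-TZVPD. Read the energies with the route in mind. A single way over the top was computed per molecule, and others may exist.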